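`F[C@H:2]1[CH:7]=[CH:3][O:8]1`

Four bonds come into this step, O8-C2, O8-C3, C7-C2 and C3-C7: `F[C@H:2]1[CH:7]=[CH:3][O:8]1>>F/[CH:2]=[CH:7]\[CH:3]=[O:8]`. O8-C2 breaks. C7-C2 rises to a double bond, O8-C3 rises to a double bond, and C3-C7 drops to a single bond. The step drawn here, read from left to right, is a four-electron ring opening of a 2H-oxete. The ring as drawn has four members. Once the ring is open, the atoms C2, C7, C3 and O8 remain linked as a chain, with oxygen at one end as a carbonyl oxygen and C2 at the other. Fluorine and one hydrogen sit on C2, which is one end of the bond that breaks, while C7 and C3 each carry one hydrogen.

That leaves some plain questions for a chemist looking at this small ring. How far apart are O8 and C2 at the top of the path? How far has the breaking bond gone by then, and what has happened to the other three? Does charge gather on either end of the opening bond? How high is the climb, and where does the step end?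

Charges are IAO charges and bond orders are Wiberg bond orders in the IAO basis, at B3LYP-D3(BJ)/def2-SVP. The ring starts with an O8-C2 distance of 1.46 Å at the reactant end of the path, and the top of the path has an O8-C2 distance of 2.05 Å at the transition state. The structure there has O8-C2 with a bond order of 0.45, and O8-C2 has made 54% of its change in bond order. Beside it stand O8-C3 with a bond order of 1.44 and C7-C2 with a bond order of 1.26. That leaves C3-C7 with a bond order of 1.44.

Now the charges at the two ends of the opening bond. For oxygen, the calculation has -0.38 e on O8 at the reactant end of the path against -0.43 e on O8 at the transition state. For the carbon end, the pair is 0.39 e on C2 at the reactant end of the path against 0.37 e on C2 at the transition state.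

Where does this structure lie between the ring and the open chain? This is a central transition state. Does the path pause anywhere along the way? The path runs in one stage.

Now for the energy. The level is B3LYP-D3(BJ)/def2-TZVP//B3LYP-D3(BJ)/def2-SVP in the gas phase and the energies are given in electronic energy, unless something else is named; a barrier is counted from the minimum at the reactant end of the path. The climb comes out as a barrier of 28.6 kcal/mol in electronic energy above the minimum at the reactant end of the path at B3LYP-D3(BJ)/def2-TZVP//B3LYP-D3(BJ)/def2-SVP in the gas phase. The step ends with a reaction energy of -24.0 kcal/mol in electronic energy between the minima at the two ends of the path at B3LYP-D3(BJ)/def2-TZVP//B3LYP-D3(BJ)/def2-SVP in the gas phase.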